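`C[C:8](=[O:5])[N:9](C)[SiH2:1]C1CCCC1`

What happens to the barrier of this silicon shift when the cyclopentyl group on Si1 is exchanged for a dimethoxymethyl group?

Good question, and the drawing is the place to begin. The cyclopentyl member runs as `C[C:8](=[O:5])[N:9](C)[SiH2:1]C1CCCC1>>C/[C:8]([O:5][SiH2:1]C1CCCC1)=[N:9]\C`. Si1 carries two hydrogens, the cyclopentyl group and N9. N9 carries a methyl group and C8, and C8 carries a methyl group and the double bond to O5. Si1-O5 forms and Si1-N9 breaks, so the silicon moves from nitrogen to oxygen. N9-C8 rises to a double bond, and C8-O5 drops to a single bond. The other member is `COC(OC)[SiH2:1][N:9](C)[C:8](C)=[O:5]`, with the same amide part. Its group on Si1 is attached through a carbon that carries one hydrogen and two methoxy groups. The change sits on Si1 itself, the atom at the centre of both drawn bond changes.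

What would one expect from these structures alone? The forecaster pictured a transition state with silicon shared between nitrogen and oxygen. The forecaster reasoned that anything helping silicon accept extra coordination should lower the barrier. The forecaster thought the cyclopentyl group would push electron density onto silicon and make that arrangement less comfortable. The forecaster argued that the two oxygens of the dimethoxymethyl group would drain density from silicon and stabilise the transition state. The forecaster expected the dimethoxymethyl member to have the lower barrier. The forecaster judged that one intervening carbon would keep the effect moderate.

Now the barriers: the level is ωB97M-V/def2-TZVP//B3LYP-D3(BJ)/def2-SVP in the gas phase, the energies are given in electronic energy and a barrier is counted from the minimum at the reactant end of the path, unless something else is named. The blind forecast that the dimethoxymethyl member would have the lower barrier holds: the barrier in electronic energy above the minimum at the reactant end of the path at ωB97M-V/def2-TZVP//B3LYP-D3(BJ)/def2-SVP in the gas phase for the cyclopentyl member, 13.2 kcal/mol, is higher than that for the dimethoxymethyl member, 10.9 kcal/mol. Put as a gap, the barrier in electronic energy above the minimum at the reactant end of the path at ωB97M-V/def2-TZVP//B3LYP-D3(BJ)/def2-SVP in the gas phase of the dimethoxymethyl member lies 2.3 kcal/mol below that of the cyclopentyl member. The blind forecast of 2.5 kcal/mol for the gap by which the dimethoxymethyl member would lie below the other, both barriers taken in electronic energy above the minimum at the reactant end of the path at ωB97M-V/def2-TZVP//B3LYP-D3(BJ)/def2-SVP in the gas phase, came out 0.2 kcal/mol too large, which counts as a hit.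

Turn next to the two transition states, and to the bonds at Si1, where the group was changed. For what comes now, charges are IAO charges and bond orders are Wiberg bond orders in the IAO basis, at B3LYP-D3(BJ)/def2-SVP. At the saddle point, the two members are about the same in the mean share of their change in bond order that the two forming and breaking bonds have made, the charge on Si1, the charge on N9, the charge on O5 and the synchronicity, all at the transition state. Between the two ends of the path, the transition state is central in both members.

The step ends at `C/[N:9]=[C:8](\C)[O:5][SiH2:1]C1CCCC1` and `C/[N:9]=[C:8](\C)[O:5][SiH2:1]C(OC)OC`, with N9 doubly bonded to C8 and the silicon on O5. Comparing those end points, the reaction energy in electronic energy between the minima at the two ends of the path at ωB97M-V/def2-TZVP//B3LYP-D3(BJ)/def2-SVP in the gas phase for the cyclopentyl member, 4.8 kcal/mol, and that for the dimethoxymethyl member, 5.5 kcal/mol, are about the same.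

One last look at the barriers: the cyclopentyl member has a barrier for the cyclopentyl member of 15.4 kcal/mol in electronic energy above the minimum at the reactant end of the path at B3LYP-D3(BJ)/def2-SVP in the gas phase. The dimethoxymethyl member has a barrier for the dimethoxymethyl member of 13.2 kcal/mol in electronic energy above the minimum at the reactant end of the path at B3LYP-D3(BJ)/def2-SVP in the gas phase.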